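`c1ccc([C:7]#[N+:6][S-:8])cc1.COC[C:2]#[CH:4]>>COC[c:2]1[c:7](-c2ccccc2)[n:6][s:8][cH:4]1`

`c1ccc([C:7]#[N+:6][S-:8])cc1.c1csc([C:2]#[CH:4])c1>>c1ccc(-[c:7]2[n:6][s:8][cH:4][c:2]2-c2cccs2)cc1`

The two reactions drawn here belong to one class: read from left to right, each is a 1,3-dipolar cycloaddition of a nitrile sulfide to an alkyne.

Same in both reactions: the nitrile sulfide, which is benzonitrile sulfide, with its reacting chain of three atoms, C7, N6 and S8. C7 carries a phenyl ring and is triple-bonded to N6; N6 has the formal positive charge, and S8, at the other end of the chain, the formal negative one. Also the same: the alkyne is terminal, with the triple bond C2-C4, a hydrogen on C4 and a substituent on C2.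

Two bonds form in each reaction: C7-C2 and S8-C4. A five-membered ring closes from C7, N6, S8, C4 and C2. No bond breaks as drawn: N6 stays attached to C7 and S8, and C2 stays attached to C4.

The one change is the group on C2. In the methoxymethyl member it is a methylene carbon bonded to C2, with a methoxy group on that methylene. In the 2-thienyl member it is a thiophene ring, bonded to C2 through the ring carbon next to the ring sulfur. In both members the group sits directly on a reacting atom, the alkyne carbon that bonds to C7.

The products are isothiazoles, with the phenyl ring on C7 and the varied group on the neighbouring ring atom C2.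

For either member a barrier is the height above the separated molecules; no structure is optimised anew for either level: the geometries are those of B3LYP-D3(BJ)/def2-SVP; gaps of 1.0 kcal/mol or less are left uncalled; all barriers here are electronic energies in the gas phase. The methoxymethyl member's barrier stands at 15.6 kcal/mol and the 2-thienyl member's at 19.4 kcal/mol at B3LYP/def2-SVP; the methoxymethyl member's is the lower by 3.8 kcal/mol. For the methoxymethyl member the barrier at B3LYP-D3(BJ)/def2-SVP is 7.1 kcal/mol, for the 2-thienyl member it is 6.4 kcal/mol: 0.7 kcal/mol apart, and so too close to call. Set against B3LYP/def2-SVP, B3LYP-D3(BJ)/def2-SVP moves the methoxymethyl member's barrier by -8.5 kcal/mol and the 2-thienyl member's by -13.0 kcal/mol; taken as the 2-thienyl member's barrier less the methoxymethyl member's, the gap is +3.8 kcal/mol at B3LYP/def2-SVP and -0.7 kcal/mol at B3LYP-D3(BJ)/def2-SVP, a move of 4.5 kcal/mol. With 383 pairs of 291 reactions of this class counted, a barrier's move has a median size of 7.9 kcal/mol, a gap's move one of 0.3 kcal/mol, and eight of ten gaps move by no more than 1.2 kcal/mol; taken over the 148 pairs whose gap is called at B3LYP/def2-SVP: the same order at B3LYP-D3(BJ)/def2-SVP in 94, the other order in 15, too close to call in 39; this pair is among those counted. Where a further pair of the class comes in, the gap at B3LYP-D3(BJ)/def2-SVP is usually found within 1.2 kcal/mol of the gap at B3LYP/def2-SVP; the barriers themselves move at least twice as far: 7.9 kcal/mol in the median against 0.3 kcal/mol; what is counted is what the change of level does to a pair's gap, not the error of either level. This pair's gap moves by 4.5 kcal/mol, beyond the allowance of 1.2 kcal/mol; the methoxymethyl member has the lower barrier at B3LYP/def2-SVP; at B3LYP-D3(BJ)/def2-SVP the two are too close to call.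

How often such an estimate holds was counted on some computed cases of the class; for further cases it may hold less often.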